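`CC(=O)[N-:3]/[N+:5](C)=[N:7]/C.C1CC1[CH:2]=[CH2:4]>>CC(=O)[N:3]1[N:5](C)[N:7](C)[C@@H:2](C2CC2)[CH2:4]1`

`CC(=O)[N-:3]/[N+:5](C)=[N:7]/C.CC(=O)O[CH:2]=[CH2:4]>>CC(=O)O[C@H:2]1[N:7](C)[N:5](C)[N:3](C(C)=O)[CH2:4]1`

Taken from left to right as drawn, the one reaction is a 1,3-dipolar cycloaddition of an azimine to an alkene and so is the other.

Both the cyclopropyl member and the acetoxy member start from one azimine on the left-hand side: a chain of three nitrogen atoms in which N3 carries the acetyl group and a negative formal charge, N5 carries a methyl group and a positive formal charge, and N7 carries a methyl group and is doubly bonded to N5. Beside it stands a terminal alkene, with C2 doubly bonded to the methylene end C4. The right-hand side of each reaction is one molecule, a saturated five-membered ring of N3, N5, N7, C2 and C4, with both formal charges gone. Two bonds form in each reaction, N7-C2 and N3-C4. The double bonds C2-C4 and N7-N5 are gone: each drops to a single bond. The one group that is changed stands on C2, an atom whose bonds change. In the cyclopropyl member it is a cyclopropyl ring, joined to C2 through a ring carbon; in the acetoxy member it is an acetoxy group, joined to C2 through its ester oxygen. On the left-hand side, C2 is the substituted alkene carbon; on the right-hand side, it is the ring carbon bonded to N7 and C4.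

Neither the kind of energy nor the medium changes: each number is an electronic reaction energy in the gas phase; lower means more negative or less positive, and a lower member is named only where the two differ by more than 1.0 kcal/mol; either member's reaction energy is a difference between the separate, relaxed molecules of the two sides: right-hand side less left-hand side; the four numbers rest on the structures optimised at B3LYP-D3(BJ)/def2-SVP.

At M06-2X/def2-TZVP the reaction energy of the cyclopropyl member is -47.8 kcal/mol and that of the acetoxy member -53.1 kcal/mol; the difference comes to 5.3 kcal/mol, and the lower value belongs to the acetoxy member.

For the reaction energy at ωB97M-V/def2-TZVP the calculation returns -49.9 kcal/mol for the cyclopropyl member and -55.6 kcal/mol for the acetoxy member; the acetoxy member's reaction energy is the lower of the two, by 5.7 kcal/mol.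

The difference, the acetoxy member's reaction energy less the cyclopropyl member's, is what a formal exchange would cost or give: the acetoxy member's reaction forwards together with the cyclopropyl member's backwards.

The shifts from M06-2X/def2-TZVP to ωB97M-V/def2-TZVP are -2.1 kcal/mol (the cyclopropyl member) and -2.5 kcal/mol (the acetoxy member): the difference goes from -5.3 kcal/mol to -5.7 kcal/mol, a change of 0.4 kcal/mol.

For 289 pairs from 214 reactions of the class, 0.4 kcal/mol is the median size of a difference's change, 2.0 kcal/mol that of a reaction energy's shift; in eight pairs out of ten the change is 0.7 kcal/mol or less; a lower member is named at M06-2X/def2-TZVP in 215 pairs; at ωB97M-V/def2-TZVP that member stays lower in 208, gives way in none, and the call is too close in 7; that count includes this pair.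

Looking ahead to the next pair of this class, take the difference as it stands at M06-2X/def2-TZVP and use that value at ωB97M-V/def2-TZVP: eight pairs out of ten stay within 0.7 kcal/mol; of the 215 ranked pairs the ranking survives in 208; single reaction energies are shifted at least twice as much, 2.0 kcal/mol against 0.4 kcal/mol in the median; the counts compare one setting with the other and give no verdict on either level.

Carried over unchanged, this pair's difference would be off by 0.4 kcal/mol, within the 0.7 kcal/mol allowed; at M06-2X/def2-TZVP as at ωB97M-V/def2-TZVP, the lower reaction energy belongs to the acetoxy member.

How often such an estimate holds was counted on some computed cases of the class; for further cases it may hold less often.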